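The 3-(trifluoromethyl)phenyl member is drawn as `FC(F)(F)c1cccc([C@@H:1]2[CH:9]=[C:2](C(F)(F)F)[O:3]2)c1>>FC(F)(F)c1cccc(/[CH:1]=[CH:9]/[C:2](C(F)(F)F)=[O:3])c1`, and the cyclopropyl member as `FC(F)(F)[C:2]1=[CH:9][C@@H:1](C2CC2)[O:3]1>>FC(F)(F)[C:2](/[CH:9]=[CH:1]/C1CC1)=[O:3]`. Taken from left to right as drawn, the one reaction is a four-electron ring opening of a 2H-oxete and so is the other.

One group separates the two members: the substituent on C1, a 3-(trifluoromethyl)phenyl group in the 3-(trifluoromethyl)phenyl member and a cyclopropyl group in the cyclopropyl member. The left-hand side of each reaction is a four-membered ring of one oxygen atom and three carbon atoms. Going round it, O3 is bonded to C1, C1 to C9, C9 to C2 and C2 back to O3, and C2-C9 is drawn as a double bond. C2 carries a trifluoromethyl group; C1 is a stereocentre and carries one hydrogen atom and the group that varies. The right-hand side of each reaction is an open chain, a trifluoromethyl ketone whose carbonyl carbon is bonded to a carbon-carbon double bond drawn trans. Both members share the changes between the two sides. O3-C1 breaks, so the ring is gone. O3-C2 rises to a double bond, the carbonyl group of the ketone. C9-C1 rises to a double bond, and C2-C9 drops to a single bond. The varied group stands directly on C1 on both sides, an atom whose bonds change: on the left C1 is the ring carbon bonded to O3, and on the right it is the end of the new double bond. The trifluoromethyl group of the aryl substituent stands at the meta position of that substituent's ring.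

Reactants and products keep their gas-phase structures, and the solvent model is applied to these in a single-point calculation; the reaction energies compared are electronic ones, from the single level B3LYP-D3(BJ)/def2-SVP; for both members the reaction energy is taken between the reactant and the product, each at its lowest located minimum, right-hand side less left-hand side; lower means more negative or less positive, and a lower member is named only where the two differ by more than 1.0 kcal/mol. Taken in the gas phase, the reaction energy is -32.5 kcal/mol in the 3-(trifluoromethyl)phenyl member's case and -30.8 kcal/mol in the cyclopropyl member's: a difference of 1.7 kcal/mol, and the 3-(trifluoromethyl)phenyl member lies lower. The 3-(trifluoromethyl)phenyl member's reaction energy in a conductor-like polarizable continuum model of toluene amounts to -33.2 kcal/mol, the cyclopropyl member's to -31.5 kcal/mol; the difference comes to 1.7 kcal/mol, and the lower value belongs to the 3-(trifluoromethyl)phenyl member. Run the cyclopropyl member's reaction forwards and the 3-(trifluoromethyl)phenyl member's backwards, on paper: the energy of that exchange is the cyclopropyl member's reaction energy less the 3-(trifluoromethyl)phenyl member's. As the medium changes, the 3-(trifluoromethyl)phenyl member's reaction energy shifts by -0.7 kcal/mol, the cyclopropyl member's by -0.7 kcal/mol: the difference stays at +1.7 kcal/mol, the same to the tenth. Within the class (368 counted pairs from 264 reactions), signs aside, the median is 0.5 kcal/mol for a reaction energy's shift and 0.3 kcal/mol for a difference's change, and 0.6 kcal/mol bounds the change in eight pairs out of ten; a lower member is named in the gas phase in 303 pairs; in the conductor-like model of toluene that member stays lower in 295, gives way in none, and the call is too close in 8; this pair was itself counted. For a pair of the class that was not counted, carry the difference in the gas phase over unchanged; eight times out of ten the difference in the conductor-like model of toluene lies within 0.6 kcal/mol of that; in 295 of the 303 ranked pairs the lower member stays the same; the 0.3 kcal/mol of a difference compares with 0.5 kcal/mol for a reaction energy on its own: larger, though not double; whether the continuum model is right in itself, these counts do not say. In this pair the difference is the same to the tenth at both settings, within the rule's 0.6 kcal/mol; the 3-(trifluoromethyl)phenyl member stays the lower member, in the gas phase and in the conductor-like model of toluene.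

How often such an estimate holds was counted on some computed cases of the class; for further cases it may hold less often.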